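The nitro member: `O=[N+]([O-])[C:4]1=[CH:9][C@H:6]2O[C@@H:3]1[CH:1]=[CH:2]2>>O=[N+]([O-])[C:4]#[CH:9].o1[cH:6][cH:2][cH:1][cH:3]1`

The fluoro member: `F[C:4]1=[CH:9][C@H:6]2O[C@@H:3]1[CH:1]=[CH:2]2>>F[C:4]#[CH:9].o1[cH:6][cH:2][cH:1][cH:3]1`

The two reactions drawn here belong to one class: read from left to right, each is a retro-Diels-Alder loss of an alkyne from a 7-oxanorbornadiene to a furan.

Common to the nitro member and the fluoro member is the bicyclic skeleton: C1, C2, C3, C4, C6 and C9 form a six-membered carbon ring, and a ring oxygen bridges C3 and C6. C2-C1 and C4-C9 are drawn as double bonds, and C9 carries a hydrogen atom. In both reactions two bonds break, C6-C9 and C3-C4, and no bond forms between atoms that start apart. C4 and C9 leave as a two-carbon unit, and C4-C9 is drawn as a triple bond in that product. The ring oxygen stays with C3, C1, C2 and C6 in a five-membered ring. There C6-C2 and C1-C3 each rise to a double bond, and C2-C1 drops to a single bond. The one group that is changed stands on C4: a nitro group, attached through its nitrogen, in the nitro member, and a fluorine atom in the fluoro member. That group therefore sits directly on an atom that loses a bond. Each reaction gives furan and an alkyne: nitroethyne from the nitro member and fluoroethyne from the fluoro member.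

Both media use one set of geometries, optimised in the gas phase; every barrier below is an electronic energy at B3LYP-D3(BJ)/def2-SVP; which barrier is the lower is said only for gaps over 1.0 kcal/mol; for either member a barrier is the height above the reactant at its lowest located minimum. In the gas phase the calculation gives 40.6 kcal/mol for the nitro member and 43.5 kcal/mol for the fluoro member; the nitro member's is the lower by 2.9 kcal/mol. For the nitro member the barrier in a conductor-like polarizable continuum model of toluene is 40.2 kcal/mol, for the fluoro member it is 43.7 kcal/mol: the two lie 3.5 kcal/mol apart, and the nitro member has the lower barrier. Between the gas phase and the conductor-like model of toluene the two barriers move by -0.4 kcal/mol (the nitro member) and +0.2 kcal/mol (the fluoro member); the fluoro member's barrier less the nitro member's makes a gap of +2.9 kcal/mol before the change and of +3.5 kcal/mol after, a move of 0.6 kcal/mol. For the 202 pairs counted in this class, which 157 reactions make up, the sizes of the moves have these medians: 0.1 kcal/mol for a barrier, 0.1 kcal/mol for a gap; for eight of ten gaps the move is 0.2 kcal/mol or less; of the 95 pairs whose gap is called in the gas phase, the order in the conductor-like model of toluene is the same in 93, the reverse in none and too close to call in 2; this pair is one of those counted. Where a further pair of the class comes in, the gap in the conductor-like model of toluene is estimated as the gap in the gas phase, plus or minus 0.2 kcal/mol in eight cases of ten; a single barrier moves no further here than a gap: 0.1 kcal/mol in the median against 0.1 kcal/mol; these numbers leave aside how near the continuum model comes to the truth. This pair's own move of the gap, 0.6 kcal/mol, lies beyond the 0.2 kcal/mol that covers eight cases of ten; and the order stands: the lower barrier is the nitro member's in the gas phase and in the conductor-like model of toluene.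

How often such an estimate holds was counted on some computed cases of the class; for further cases it may hold less often.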